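In `[C-:8]#[O+:9].C[NH:6][CH:4]=O>>C[NH:6][C:8](=[O:9])[CH:4]=O` the bonds to make are C4-C8 and N6-C8, and the bond to break is N6-C4. In this step a carbon-carbon bond forms, a carbon-nitrogen bond forms, a carbon-nitrogen bond breaks and a carbon-oxygen triple bond becomes a double bond; the steps of its class, steps that start from two molecules, taken from a public data set and computed anew, all share this pattern of bonds between the same elements. The sorting looks at the changing bonds and at which of them share an atom, at nothing beyond in the molecules; the members hold up to 10 non-hydrogen atoms.

One molecule is carbon monoxide, `[C-:8]#[O+:9]`, with C8 and O9 joined by a triple bond; C8 carries the formal negative charge and O9 the formal positive charge. The other molecule is a formamide, `C[NH:6][CH:4]=O`, a small amide with a methyl group and one hydrogen on N6, and on C4 one hydrogen and a double bond to an oxygen atom that bears no label. N6 and C4 are neighbours there, linked by a single bond. C8 is the atom that comes between them: N6-C4 breaks, N6-C8 forms and C4-C8 forms in the same step, while C8-O9 drops to a double bond. At the saddle point three of the four labelled atoms form a ring, and the other labelled atom lies outside it. The product, `C[NH:6][C:8](=[O:9])[CH:4]=O`, has a new two-carbon core: C8 now bears N6, C4 and O9 as an amide carbonyl carbon, C4 is now the carbon of an aldehyde group attached to C8, and no formal charge is left.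

On geometries from B3LYP-D3(BJ)/def2-SVP throughout: electronic energies in the gas phase, with barriers from the separated molecules. This step's barrier reads 59.4 kcal/mol at B3LYP/def2-SVP and 56.7 kcal/mol at B3LYP-D3(BJ)/def2-SVP, a move by -2.7 kcal/mol. Over 68 steps of the class, computed alike, that change has a median of -3.4 kcal/mol; its middle eight tenths run from -4.0 kcal/mol to -2.9 kcal/mol: this step lies over the upper end of that span. For a next step of this class computed alike, add the class's median to its barrier at B3LYP/def2-SVP and allow 0.6 kcal/mol either way for the barrier at B3LYP-D3(BJ)/def2-SVP: in the class itself that held for eight of ten or more of the steps. This step's own barriers, 59.4 kcal/mol at B3LYP/def2-SVP and 56.7 kcal/mol at B3LYP-D3(BJ)/def2-SVP, differ by 2.7 kcal/mol; once the median is added the distance is 0.7 kcal/mol (the sum: 56.0 kcal/mol): outside the allowance. This step is one of the 68 steps counted.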